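Both reactants carry the same chain. In `O=[CH:2][CH2:9][CH2:7][OH:3]` a carbonyl carbon, C2, is bonded to the methylene C9, C9 to the methylene C7, and C7 bears the hydroxyl oxygen O3. The other member, `N[C:2](=O)[CH2:9][CH2:7][OH:3]`, has exactly this chain. The one change is the group on C2: a hydrogen in the hydrogen member, an amino group in the amino member. That group sits directly on a reacting atom, the one carbon that takes on one bond and gives up another.

Set the drawn reactant beside the drawn products, `O=[CH:2][CH2:9][CH2:7][OH:3]>>[CH2:7]=[CH2:9].O=[CH:2][OH:3]`. C2-O3 forms. C9-C2 breaks. C7-O3 breaks. C7 and C9 come out as ethylene, and C2 carries O3 as a new hydroxyl group, in formic acid for one member and in carbamic acid for the other. The four reacting atoms make a ring of four at the saddle point.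

From the structures alone, the forecaster reasoned that C2 has to accept the incoming oxygen while its carbonyl group is in place. It reasoned that an aldehyde carbon would take this readily, being a strong acceptor with only a hydrogen beside it. The forecaster argued that the nitrogen lone pair of the amide is shared into the carbonyl group, which should make C2 a poorer acceptor. It expected part of that sharing to be given up as C2 takes on tetrahedral character. The forecaster judged that bond making would weigh heaviest at the saddle point, and it expected the amide to be at a disadvantage there by several units of energy.

For the energies, the level is B3LYP-D3/TZVP in the gas phase and the energies are given in electronic energy, unless something else is named; a barrier is counted from the reactant as the data set optimised it on its own. The energies are the RGD1 data set's own, at B3LYP-D3/TZVP; the set assigned each saddle point to its reaction with a trained classifier and reports no path followed from any of them at a DFT level; bond orders and charges are ours, at B3LYP-D3(BJ)/def2-SVP on the data set's geometries.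

On the two barriers: the blind forecast that the hydrogen member would have the lower barrier holds: the barrier in electronic energy at B3LYP-D3/TZVP in the gas phase (above the reactant as the data set optimised it on its own) for the amino member, 74.0 kcal/mol, is higher than that for the hydrogen member, 61.2 kcal/mol. Side by side, the calculation gives that the barrier in electronic energy at B3LYP-D3/TZVP in the gas phase (above the reactant as the data set optimised it on its own) of the amino member lies 12.8 kcal/mol above that of the hydrogen member. On the size of that gap: the blind forecast of 4.0 kcal/mol for the gap by which the hydrogen member would lie below the other, both barriers taken in electronic energy at B3LYP-D3/TZVP in the gas phase (above the reactant as the data set optimised it on its own), came out 8.8 kcal/mol too small.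

Now the two saddle points, bond by bond. For everything on how far a bond has changed, the bond orders are of Wiberg's kind, in the IAO basis, at B3LYP-D3(BJ)/def2-SVP on the data set's geometries. The changed group stands on C2. The bond to ask about is the new one to oxygen, and the calculation gives that C2-O3 at the transition state of the amino member, 1.68 Å, is longer than that bond at the transition state of the hydrogen member, 1.63 Å. The other bond at C2 is the one to the departing carbon, and there C9-C2 at the transition state of the amino member, 1.93 Å, is longer than that bond at the transition state of the hydrogen member, 1.86 Å. For the rest of the ring, the calculation finds that the two members are about the same in the C7-O3 distance, the share of its change in bond order that C2-O3 has made, the share of its change in bond order that C9-C2 has made and the share of its change in bond order that C7-O3 has made, all at the transition state. Within the hydrogen member, C7-O3 and C2-O3 are about equally far along at the transition state of the hydrogen member. On the position of the saddle point between the two sides, the transition state is central in both members. On the product side the calculation gives that the reaction energy in electronic energy at B3LYP-D3/TZVP in the gas phase (between the molecules of the two sides, each as the data set optimised it on its own) for the hydrogen member, 10.0 kcal/mol, is lower than that for the amino member, 19.0 kcal/mol.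

Which distance at the transition state goes with the barrier in this pair?

In this pair the lower barrier in electronic energy at B3LYP-D3/TZVP in the gas phase goes with the shorter C9-C2 distance at the transition state.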